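`Br[C:9]([CH:4]=[CH2:2])=[CH2:3].C/[N:8]=[CH:1]/C1CC1`

Two dienes differ in one group. The bromo member has a bromine on C9 of `[CH2:2]=[CH:4][C:9](=[CH2:3])Br`, and the methoxy member has a methoxy group on C9 of `C=CC(=C)OC`. Everything else is the same, including the molecule they both meet, `C/N=C/C1CC1`.

What must happen to the atoms? The bromo reaction as drawn is `Br[C:9]([CH:4]=[CH2:2])=[CH2:3].C/[N:8]=[CH:1]/C1CC1>>C[N:8]1[CH2:3][C:9](Br)=[CH:4][CH2:2][C@H:1]1C1CC1`. C2-C1 forms and C3-N8 forms, closing a ring of six atoms. C4-C9 rises to a double bond. C2-C4 drops to a single bond, C9-C3 drops to a single bond, and C1-N8 drops to a single bond. C9 gains no new bond itself, but it sits directly beside C3, which does.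

Two questions stand open. How high is the barrier with each group? And does the change on C9 show at C3-N8, the new bond beside it, or at C2-C1, the new bond at the other end of the diene?

Now the barrier. Unless the sentence names something else, read every energy as electronic energy at ωB97M-V/def2-TZVP on geometries from B3LYP-D3(BJ)/def2-SVP in the gas phase and every barrier as measured from the separated molecules. In the calculation, going from the bromo member to the methoxy member raises the barrier in electronic energy above the separated molecules at ωB97M-V/def2-TZVP//B3LYP-D3(BJ)/def2-SVP in the gas phase by 6.9 kcal/mol, from 26.7 kcal/mol to 33.6 kcal/mol.

Next come the transition states. The shape is endo in each member, and the reacting atoms form a ring of six atoms. By bond order is meant the Wiberg bond order in the IAO basis, at B3LYP-D3(BJ)/def2-SVP. How far has C3-N8, the new bond beside the group, come in each member? Here the share of its change in bond order that C3-N8 has made at the transition state of the bromo member, 60%, is larger than that at the transition state of the methoxy member, 44%, and C3-N8 at the transition state of the bromo member, 1.79 Å, is shorter than that bond at the transition state of the methoxy member, 2.06 Å.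

What about the other new bond? For this one, the share of its change in bond order that C2-C1 has made at the transition state of the methoxy member, 43%, is larger than that at the transition state of the bromo member, 23%, and C2-C1 at the transition state of the bromo member, 2.57 Å, is longer than that bond at the transition state of the methoxy member, 2.13 Å.

How do the two new bonds stand against each other inside one member? The optimised structures answer this for each group: at the transition state of the bromo member, C2-C1 is less advanced than C3-N8, while C3-N8 and C2-C1 are about equally far along at the transition state of the methoxy member. As for the place of the saddle point on the path, the transition state is central in both members.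

Where does each step end? The products are `CN1CC(Br)=CC[C@H]1C1CC1` and `COC1=CC[C@@H](C2CC2)N(C)C1`, and in the calculation the reaction energy in electronic energy between the separate, relaxed molecules of the two sides at ωB97M-V/def2-TZVP//B3LYP-D3(BJ)/def2-SVP in the gas phase for the bromo member, -34.0 kcal/mol, is lower than that for the methoxy member, -31.7 kcal/mol.

What does the geometry calculation give for the barriers on its own? There, the barrier in electronic energy above the separated molecules at B3LYP-D3(BJ)/def2-SVP in the gas phase for the methoxy member, 26.9 kcal/mol, is higher than that for the bromo member, 20.3 kcal/mol.

Does the C3-N8 distance at the transition state go along with the barrier here?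

In this pair the lower barrier in electronic energy above the separated molecules at ωB97M-V/def2-TZVP//B3LYP-D3(BJ)/def2-SVP in the gas phase goes with the shorter C3-N8 distance at the transition state.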